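Two silicon groups mark the reacting carbons of `C[Si](C)(C)/[CH:3]=[CH:6]/[CH2:9][SiH3:8]>>C[Si](C)(C)[C@@H:3]([CH:6]=[CH2:9])[SiH3:8]`: a trimethylsilyl group on C3 and a silyl group, Si8 with its three hydrogens, on C9.

As drawn, from left to right, this step is a 1,3-silyl shift of an allylsilane.

What is the reactant? It is a single open-chain molecule with three carbons in a row, C3, C6 and C9, and a double bond between C3 and C6, drawn trans. C3 bears one hydrogen and the trimethylsilyl group. C6 bears one hydrogen and links the double bond to C9. C9 is a methylene carbon bonded to C6 and Si8. Si8 has no carbon neighbour other than C9. The silicon of the trimethylsilyl group carries three methyl groups and stays on C3 on both sides of the arrow.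

Which bonds change? Si8-C9 breaks and Si8-C3 forms, placing Si8 on the opposite end of the three-carbon chain. C9-C6 rises to a double bond, and C6-C3 drops to a single bond. No atom leaves and no second molecule takes part: reactant and product are isomers, and neither contains a ring.

What is new in the product, `[CH2:9]=[CH:6][C@@H:3]([SiH3:8])[Si](C)(C)C`? C3 now bears both silicon groups, along with one hydrogen and a vinyl group made up of C6 and C9, with C9 as its terminal methylene. These four different substituents make C3 a stereocentre, and the product is drawn as one enantiomer.

Counted from the reactant at its lowest located minimum: electronic energies, gas phase, geometries from B3LYP-D3(BJ)/def2-SVP throughout. This step's barrier reads 44.5 kcal/mol at M06-2X/def2-TZVP and 46.1 kcal/mol at ωB97M-V/def2-TZVP, a move by +1.6 kcal/mol. In its class, 138 steps computed alike, the same change comes to +1.5 kcal/mol in the median and to between +1.1 kcal/mol and +2.0 kcal/mol in eight of ten: this step lies inside that span. What to allow for on a next step of this class computed alike: 0.5 kcal/mol around the barrier at M06-2X/def2-TZVP with the class's median added, as in eight of ten or more of these steps. For this step the sum is 46.0 kcal/mol and the barrier at ωB97M-V/def2-TZVP 46.1 kcal/mol: 0.1 kcal/mol apart, within the allowance; without the median added the miss is 1.6 kcal/mol; this step is itself among the 138 steps counted.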